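One partner, `c1csc([C:6]#[N+:3][O-:9])c1`, carries a thiophene ring on C6. C6 is triply bonded to N3, which bears a formal positive charge, and N3 is bonded to O9, which bears a formal negative charge. The other partner, `CN(C)[C:5]#[C:2]C`, has a carbon-carbon triple bond between C5 and C2, with a dimethylamino group on C5 and a methyl group on C2. Each reacting end of the first partner thus faces a choice of carbon, and the drawing settles it: `c1csc([C:6]#[N+:3][O-:9])c1.CN(C)[C:5]#[C:2]C>>CN(C)[c:5]1[c:6](-c2cccs2)[n:3][o:9][c:2]1C`.

As drawn, from left to right, this step is a 1,3-dipolar cycloaddition of a nitrile oxide to an alkyne.

Two bonds form, C6-C5 and O9-C2. In the product, `C[c:2]1[o:9][n:3][c:6](-c2cccs2)[c:5]1N(C)C`, the atoms C5, C6, N3, O9 and C2 make up a five-membered ring, with the thiophene ring still on C6, the dimethylamino group on C5 and the methyl group on C2.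

The saddle point of this step and the minima on both sides were optimised at B3LYP-D3(BJ)/def2-SVP in gas phase, and at that saddle point the reacting atoms form a ring of five atoms. Every other level discussed here is a single point on those geometries. Two questions are open. How high is the barrier at each level, and how far does its value differ from one level to the next? And what does each level give for the step as a whole?

Unless something else is named, an energy here is an electronic energy at B3LYP-D3(BJ)/def2-SVP in the gas phase and a barrier is counted from the complex of the two partners.

On the geometry's own terms, the calculation arrives at a barrier that comes to 21.3 kcal/mol above the complex of the two partners, in electronic energy at B3LYP-D3(BJ)/def2-SVP in the gas phase. The first single point on the same structures yields a barrier that comes to 21.7 kcal/mol above the complex of the two partners, in electronic energy at B3LYP/def2-SVP//B3LYP-D3(BJ)/def2-SVP in the gas phase. With the other basis set in this series, the saddle point has a barrier that comes to 18.4 kcal/mol above the complex of the two partners, in electronic energy at B3LYP-D3(BJ)/6-31G(d)//B3LYP-D3(BJ)/def2-SVP in the gas phase. Its counterpart on the same structures is a barrier that comes to 18.8 kcal/mol above the complex of the two partners, in electronic energy at B3LYP/6-31G(d)//B3LYP-D3(BJ)/def2-SVP in the gas phase. A different family of levels then provides a barrier that comes to 24.7 kcal/mol above the complex of the two partners, in electronic energy at ωB97X-D/def2-SVP//B3LYP-D3(BJ)/def2-SVP in the gas phase. Last in the series comes a barrier that comes to 26.6 kcal/mol above the complex of the two partners, in electronic energy at M06-2X/def2-TZVP//B3LYP-D3(BJ)/def2-SVP in the gas phase.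

Now the step as a whole, taken in the same order. The optimised minima have a reaction energy of -70.4 kcal/mol between the minima at the two ends of the path, in electronic energy at B3LYP-D3(BJ)/def2-SVP in the gas phase. The first single point returns a reaction energy of -70.0 kcal/mol between the minima at the two ends of the path, in electronic energy at B3LYP/def2-SVP//B3LYP-D3(BJ)/def2-SVP in the gas phase. Next in the series stands a reaction energy of -75.5 kcal/mol between the minima at the two ends of the path, in electronic energy at B3LYP-D3(BJ)/6-31G(d)//B3LYP-D3(BJ)/def2-SVP in the gas phase. Its counterpart is a reaction energy of -75.1 kcal/mol between the minima at the two ends of the path, in electronic energy at B3LYP/6-31G(d)//B3LYP-D3(BJ)/def2-SVP in the gas phase. The step then carries a reaction energy of -78.4 kcal/mol between the minima at the two ends of the path, in electronic energy at ωB97X-D/def2-SVP//B3LYP-D3(BJ)/def2-SVP in the gas phase. The series closes with a reaction energy of -72.1 kcal/mol between the minima at the two ends of the path, in electronic energy at M06-2X/def2-TZVP//B3LYP-D3(BJ)/def2-SVP in the gas phase.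

What remains is to set each barrier against the value at the geometry's own level, level by level. Going from B3LYP-D3(BJ)/def2-SVP to B3LYP/def2-SVP//B3LYP-D3(BJ)/def2-SVP, in electronic energy in the gas phase, moves the barrier, counted from the complex of the two partners, by 0.4 kcal/mol: the two values count as about the same. On the same reckoning, going from B3LYP-D3(BJ)/def2-SVP to B3LYP-D3(BJ)/6-31G(d)//B3LYP-D3(BJ)/def2-SVP, in electronic energy in the gas phase, lowers the barrier, counted from the complex of the two partners, by 2.9 kcal/mol. For the counterpart with that basis set, going from B3LYP-D3(BJ)/def2-SVP to B3LYP/6-31G(d)//B3LYP-D3(BJ)/def2-SVP, in electronic energy in the gas phase, lowers the barrier, counted from the complex of the two partners, by 2.5 kcal/mol. The other two levels complete the account. Going from B3LYP-D3(BJ)/def2-SVP to ωB97X-D/def2-SVP//B3LYP-D3(BJ)/def2-SVP, in electronic energy in the gas phase, raises the barrier, counted from the complex of the two partners, by 3.4 kcal/mol. Finally, going from B3LYP-D3(BJ)/def2-SVP to M06-2X/def2-TZVP//B3LYP-D3(BJ)/def2-SVP, in electronic energy in the gas phase, raises the barrier, counted from the complex of the two partners, by 5.3 kcal/mol.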